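Six atoms make up the ring in which the bonds change at the saddle point, and the labels in `[CH2:2]=[CH:1][CH:3]=[CH2:8].O=[N+]([O-])/[CH:6]=[CH:4]/C(F)(F)F>>O=[N+]([O-])[C@@H:6]1[CH2:2][CH:1]=[CH:3][CH2:8][C@H:4]1C(F)(F)F` let me walk round it. C2, C1, C3 and C8 come from `[CH2:2]=[CH:1][CH:3]=[CH2:8]`; C4 and C6 come from `O=[N+]([O-])/[CH:6]=[CH:4]/C(F)(F)F`. C6 carries the nitro group and C4 carries the trifluoromethyl group. Two bonds form: C2-C6 joins one end of the four-carbon chain to the nitro-bearing carbon, and C8-C4 joins the other end to the carbon with the trifluoromethyl group. C1-C3 rises to a double bond. C2-C1 drops to a single bond, C3-C8 drops to a single bond, and C6-C4 drops to a single bond. The step drawn here, read from left to right, is a Diels-Alder reaction. The transition state is endo, with the nitro group as the reference group.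

The saddle point and the minima on both sides were optimised at B3LYP-D3(BJ)/def2-SVP, and every other level in these notes is a single point on those geometries. Two questions stay open for now. How high is the barrier at the geometry's own level? How far does that number differ at the other levels? The setting, unless another is named: electronic energy, B3LYP-D3(BJ)/def2-SVP, the gas phase, with a barrier measured from the separated molecules.

Shifts come before barriers. I start with the two single-point levels that keep the basis set of the geometry's level, one functional after the other. Set against B3LYP-D3(BJ)/def2-SVP, PBE0-D3(BJ)/def2-SVP//B3LYP-D3(BJ)/def2-SVP lowers the barrier, counted from the separated molecules, by 1.3 kcal/mol; both barriers are in electronic energy in the gas phase. Next, set against B3LYP-D3(BJ)/def2-SVP, ωB97X-D/def2-SVP//B3LYP-D3(BJ)/def2-SVP raises the barrier, counted from the separated molecules, by 4.2 kcal/mol; both barriers are in electronic energy in the gas phase. The remaining level has a different functional and a different basis set. For that one, set against B3LYP-D3(BJ)/def2-SVP, M06-2X/def2-TZVP//B3LYP-D3(BJ)/def2-SVP raises the barrier, counted from the separated molecules, by 5.8 kcal/mol; both barriers are in electronic energy in the gas phase.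

Now the barriers themselves, in the same sequence, with the geometry's own level at the head. It gives a barrier that comes to 4.3 kcal/mol above the separated molecules, in electronic energy at B3LYP-D3(BJ)/def2-SVP in the gas phase. Next stands a barrier that comes to 3.0 kcal/mol above the separated molecules, in electronic energy at PBE0-D3(BJ)/def2-SVP//B3LYP-D3(BJ)/def2-SVP in the gas phase. Then comes a barrier that comes to 8.5 kcal/mol above the separated molecules, in electronic energy at ωB97X-D/def2-SVP//B3LYP-D3(BJ)/def2-SVP in the gas phase. The remaining single point gives a barrier that comes to 10.1 kcal/mol above the separated molecules, in electronic energy at M06-2X/def2-TZVP//B3LYP-D3(BJ)/def2-SVP in the gas phase.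

The other end of the step is the product `O=[N+]([O-])[C@@H:6]1[CH2:2][CH:1]=[CH:3][CH2:8][C@H:4]1C(F)(F)F`, with its double bond between C1 and C3, the nitro group on C6 and the trifluoromethyl group on C4. What does each level give for the whole step? The geometry's own level has a -55.2 kcal/mol reaction energy between the separate, relaxed molecules of the two sides, in electronic energy at B3LYP-D3(BJ)/def2-SVP in the gas phase. Next stands a -65.5 kcal/mol reaction energy between the separate, relaxed molecules of the two sides, in electronic energy at PBE0-D3(BJ)/def2-SVP//B3LYP-D3(BJ)/def2-SVP in the gas phase. Then comes a -62.9 kcal/mol reaction energy between the separate, relaxed molecules of the two sides, in electronic energy at ωB97X-D/def2-SVP//B3LYP-D3(BJ)/def2-SVP in the gas phase. The remaining single point has a -53.5 kcal/mol reaction energy between the separate, relaxed molecules of the two sides, in electronic energy at M06-2X/def2-TZVP//B3LYP-D3(BJ)/def2-SVP in the gas phase.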